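Let us start with the two partners as drawn on the board. In the azide `N#CC[N:6]=[N+:8]=[N-:4]`, N6 carries the cyanomethyl group, N8 is the central nitrogen of the chain and N4 is its terminal nitrogen. In the alkyne `C[C:3]#[C:7]COC`, C3 carries a methyl group and C7 carries a methoxymethyl group. Now we look at the product, `COC[c:7]1[n:4][n:8][n:6](CC#N)[c:3]1C`. There N6 is bonded to C3 and N4 is bonded to C7, so two new bonds form, N6-C3 and N4-C7. The cyanomethyl group stays on N6, which now has the methyl-bearing carbon as a neighbour.

The step drawn here, read from left to right, is a 1,3-dipolar cycloaddition of an azide to an alkyne.

We have the saddle point and the minima on both sides optimised at B3LYP-D3(BJ)/def2-SVP. At the saddle point, the reacting atoms N6, N8, N4, C7 and C3 form a ring of five atoms. Every other level on our list is a single point on those geometries. How high is the barrier at the geometry's own level? How far does that number differ at each of the other levels, and what becomes of the reaction energy? We need a convention before we write anything down. Energies are given in electronic energy at B3LYP-D3(BJ)/def2-SVP in the gas phase, unless something else is named, and a barrier is counted from the complex of the two partners.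

We begin with a barrier in electronic energy above the complex of the two partners at B3LYP-D3(BJ)/def2-SVP in the gas phase that comes to 18.2 kcal/mol. Beside it we write a reaction energy in electronic energy between the minima at the two ends of the path at B3LYP-D3(BJ)/def2-SVP in the gas phase that comes to -70.4 kcal/mol.

Let us turn to the next name on our list. For this entry the calculation has a barrier in electronic energy above the complex of the two partners at M06-2X/6-31G(d)//B3LYP-D3(BJ)/def2-SVP in the gas phase that comes to 21.9 kcal/mol. In electronic energy in the gas phase, the change from B3LYP-D3(BJ)/def2-SVP to M06-2X/6-31G(d)//B3LYP-D3(BJ)/def2-SVP raises the barrier, counted from the complex of the two partners, by 3.7 kcal/mol. The right-hand column of the board takes a reaction energy in electronic energy between the minima at the two ends of the path at M06-2X/6-31G(d)//B3LYP-D3(BJ)/def2-SVP in the gas phase that comes to -75.4 kcal/mol.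

Three levels come next, one functional with three basis sets. Here we find a barrier in electronic energy above the complex of the two partners at ωB97X-D/def2-SVP//B3LYP-D3(BJ)/def2-SVP in the gas phase that comes to 21.8 kcal/mol. In electronic energy in the gas phase, the change from B3LYP-D3(BJ)/def2-SVP to ωB97X-D/def2-SVP//B3LYP-D3(BJ)/def2-SVP raises the barrier, counted from the complex of the two partners, by 3.5 kcal/mol. Next to it stands a reaction energy in electronic energy between the minima at the two ends of the path at ωB97X-D/def2-SVP//B3LYP-D3(BJ)/def2-SVP in the gas phase that comes to -78.0 kcal/mol.

We keep the name and change the basis set. The entry is a barrier in electronic energy above the complex of the two partners at ωB97X-D/def2-TZVP//B3LYP-D3(BJ)/def2-SVP in the gas phase that comes to 24.1 kcal/mol. In electronic energy in the gas phase, the change from B3LYP-D3(BJ)/def2-SVP to ωB97X-D/def2-TZVP//B3LYP-D3(BJ)/def2-SVP raises the barrier, counted from the complex of the two partners, by 5.8 kcal/mol. In the right-hand column we note a reaction energy in electronic energy between the minima at the two ends of the path at ωB97X-D/def2-TZVP//B3LYP-D3(BJ)/def2-SVP in the gas phase that comes to -70.5 kcal/mol.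

The third basis set comes next. On the board goes a barrier in electronic energy above the complex of the two partners at ωB97X-D/6-311+G(d,p)//B3LYP-D3(BJ)/def2-SVP in the gas phase that comes to 22.5 kcal/mol. In electronic energy in the gas phase, the change from B3LYP-D3(BJ)/def2-SVP to ωB97X-D/6-311+G(d,p)//B3LYP-D3(BJ)/def2-SVP raises the barrier, counted from the complex of the two partners, by 4.3 kcal/mol. Its partner entry is a reaction energy in electronic energy between the minima at the two ends of the path at ωB97X-D/6-311+G(d,p)//B3LYP-D3(BJ)/def2-SVP in the gas phase that comes to -72.4 kcal/mol.

One name remains on our list. The calculation has a barrier in electronic energy above the complex of the two partners at ωB97M-V/def2-TZVP//B3LYP-D3(BJ)/def2-SVP in the gas phase that comes to 22.5 kcal/mol. In electronic energy in the gas phase, the change from B3LYP-D3(BJ)/def2-SVP to ωB97M-V/def2-TZVP//B3LYP-D3(BJ)/def2-SVP raises the barrier, counted from the complex of the two partners, by 4.2 kcal/mol. We close the column with a reaction energy in electronic energy between the minima at the two ends of the path at ωB97M-V/def2-TZVP//B3LYP-D3(BJ)/def2-SVP in the gas phase that comes to -71.3 kcal/mol.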